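Start with the drawing: `CO/[CH:4]=[CH:8]/[CH:1]=[CH2:7].CC(=O)OC[CH:5]=[O:6]>>CO[C@H:4]1[CH:8]=[CH:1][CH2:7][O:6][C@H:5]1COC(C)=O`. The methoxy group sits on C4, at one end of the chain C4, C8, C1, C7, and the other end, C7, is a bare methylene. In the aldehyde, C5 carries the acetoxymethyl group and its double bond to O6. Two bonds form, C4-C5 and C7-O6, and a six-membered ring containing O6 closes. C5-O6, C4-C8 and C1-C7 each drop to a single bond. C8-C1 rises to a double bond. The step drawn here, read from left to right, is a hetero-Diels-Alder reaction of a diene with a heterodienophile.

What I need to pin down: how high is the barrier, and which number do I mean when I write "the barrier" for one saddle point? Note to self, the reference for everything unlabelled: the setting, unless another is named: electronic energy, ωB97M-V/def2-TZVP//B3LYP-D3(BJ)/def2-SVP, the gas phase, with a barrier measured from the separated molecules. On that footing the step has a 25.8 kcal/mol barrier in electronic energy above the separated molecules at ωB97M-V/def2-TZVP//B3LYP-D3(BJ)/def2-SVP in the gas phase.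

Now walk through the kinds of energy. Add zero-point energy and the figure is a 27.9 kcal/mol barrier in electronic energy with zero-point energy above the separated molecules at ωB97M-V/def2-TZVP//B3LYP-D3(BJ)/def2-SVP in the gas phase. The barrier, counted from the separated molecules, rises by 2.1 kcal/mol when electronic energy with zero-point energy takes the place of electronic energy at B3LYP-D3(BJ)/def2-SVP in the gas phase. Enthalpy comes next, with a 26.9 kcal/mol barrier in enthalpy above the separated molecules at ωB97M-V/def2-TZVP//B3LYP-D3(BJ)/def2-SVP in the gas phase. The free energy of activation is the difference in Gibbs free energy between the saddle point and the starting molecules, the quantity that enters a rate constant. Here the calculation has a 42.2 kcal/mol barrier in free energy (harmonic, 1 atm) above the separated molecules at ωB97M-V/def2-TZVP//B3LYP-D3(BJ)/def2-SVP in the gas phase. The barrier, counted from the separated molecules, rises by 16.4 kcal/mol when free energy (harmonic, 1 atm) takes the place of electronic energy at B3LYP-D3(BJ)/def2-SVP in the gas phase. The treatment of the low modes is the next choice, and it brings a 42.4 kcal/mol barrier in free energy (low modes after Grimme, 1 atm) above the separated molecules at ωB97M-V/def2-TZVP//B3LYP-D3(BJ)/def2-SVP in the gas phase. The standard state comes last, with a 40.3 kcal/mol barrier in free energy (harmonic, 1 M) above the separated molecules at ωB97M-V/def2-TZVP//B3LYP-D3(BJ)/def2-SVP in the gas phase and a 40.5 kcal/mol barrier in free energy (low modes after Grimme, 1 M) above the separated molecules at ωB97M-V/def2-TZVP//B3LYP-D3(BJ)/def2-SVP in the gas phase as its two entries.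

Then keep the geometries and swap the method. Level after level on the same structures (the saddle point and the minima on both sides, from B3LYP-D3(BJ)/def2-SVP), the barrier in electronic energy above the separated molecules in the gas phase reads 19.2 kcal/mol at B3LYP-D3(BJ)/def2-SVP, 20.3 kcal/mol at M06-2X/6-31G(d), 17.8 kcal/mol at PBE0-D3(BJ)/def2-SVP, 22.1 kcal/mol at PBE0-D3(BJ)/def2-TZVP and 25.8 kcal/mol at ωB97M-V/def2-TZVP. Two comparisons with the geometry's own level are worth keeping. For the small basis set, set against B3LYP-D3(BJ)/def2-SVP, PBE0-D3(BJ)/def2-SVP//B3LYP-D3(BJ)/def2-SVP lowers the barrier, counted from the separated molecules, by 1.4 kcal/mol; both barriers are in electronic energy in the gas phase. For the other basis set, set against B3LYP-D3(BJ)/def2-SVP, PBE0-D3(BJ)/def2-TZVP//B3LYP-D3(BJ)/def2-SVP raises the barrier, counted from the separated molecules, by 2.9 kcal/mol; both barriers are in electronic energy in the gas phase.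

Where does the step lead? The ring closure carries a -16.1 kcal/mol reaction energy in electronic energy between the minima at the two ends of the path at B3LYP-D3(BJ)/def2-SVP in the gas phase. The step ends with a -18.7 kcal/mol reaction energy in electronic energy between the minima at the two ends of the path at ωB97M-V/def2-TZVP//B3LYP-D3(BJ)/def2-SVP in the gas phase.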